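Which bonds have to be made and broken in `C/[N:6]=[CH:8]/[CH-:5][N+:7]#[C:1]c1cccnc1>>C[n:6]1[cH:8][cH:5][n:7][c:1]1-c1cccnc1`, and what stands on each side of this step?

As drawn, from left to right, this step is a ring closure of a C-imidoyl nitrile ylide to an imidazole.

One new bond has to be made, C1-N6, and no link between two atoms is cut. Written with localised bonds, the product shows three further changes: C1-N7 goes from a triple to a double bond, C8-N6 drops to a single bond, and C5-C8 rises to a double bond. On the reactant side stands an open chain that runs from the methyl group through N6, C8, C5 and N7 to C1, and C1 carries a pyridine ring, attached through the carbon meta to the ring nitrogen. This chain bears two formal charges, positive on N7 and negative on C5, and C5 and C8 each carry one hydrogen. At the two reacting ends, C1 and N6 each have two neighbours in the reactant and three in the product. On the product side stands a neutral imidazole, with the methyl group on N6 and the pyridine ring on C1. Its ring has five members.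

Both levels are run on one set of geometries, from B3LYP-D3(BJ)/def2-SVP; all energies are electronic energies in the gas phase; a reaction energy is the difference between the reactant and the product, each at its lowest located minimum. At M06-2X/def2-TZVP this step's reaction energy is -64.7 kcal/mol; at ωB97M-V/def2-TZVP it is -66.1 kcal/mol, a shift of -1.4 kcal/mol. Within the class, over 77 counted steps, the same change of level shifts the reaction energy by -1.7 kcal/mol in the median, by -2.6 kcal/mol to -1.3 kcal/mol in eight of ten; among those counted, this step lies inside that span. On a further step of the class, take 1.7 kcal/mol off the value at M06-2X/def2-TZVP, and the result estimates that step's reaction energy at ωB97M-V/def2-TZVP, give or take 0.9 kcal/mol (how far that span reaches from its median); that margin is on the change of level alone; the margin, 0.9 kcal/mol, is more than half of the median's 1.7 kcal/mol: the rule tells which way the reaction energy shifts rather than by how much. Applied to this step, the rule turns -64.7 kcal/mol into -66.4 kcal/mol (less 1.7 kcal/mol); the value computed at ωB97M-V/def2-TZVP is -66.1 kcal/mol; the two values lie 0.3 kcal/mol apart, inside the margin; if the 1.7 kcal/mol is left out, the gap comes to 1.4 kcal/mol.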